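The reacting groups of this molecule sit at the two ends of an open chain, as the reaction drawn here makes plain: `C/[N:3]=[CH:2]/[C:5](F)=[CH:8]\[O:4][SiH:9](C)C>>C[N:3](/[CH:2]=[C:5](/F)[CH:8]=[O:4])[SiH:9](C)C`. The step drawn here, read from left to right, is a 1,5-shift of a silyl group from oxygen to nitrogen. At one end of `C/[N:3]=[CH:2]/[C:5](F)=[CH:8]\[O:4][SiH:9](C)C`, O4 carries the silicon atom Si9, which bears one hydrogen and two methyl groups. O4 is singly bonded to C8, a carbon with one hydrogen, and C8 is double-bonded to C5, which carries the fluorine. C5 is singly bonded to C2, another carbon with one hydrogen, and C2 is double-bonded to N3 at the other end of the chain, where the nitrogen carries a methyl group. In the step, N3-Si9 forms and O4-Si9 breaks. Along the chain, N3-C2 drops to a single bond, C2-C5 rises to a double bond, C5-C8 drops to a single bond and C8-O4 rises to a double bond. What is new in `C[N:3](/[CH:2]=[C:5](/F)[CH:8]=[O:4])[SiH:9](C)C` is a nitrogen N3 that bears silicon, with methyl and C2 as its other two neighbours, and a carbonyl oxygen O4 on C8. Barriers from the reactant at its lowest located minimum, in electronic energy, in the gas phase, on geometries optimised at B3LYP-D3(BJ)/def2-SVP. This step's barrier reads 8.1 kcal/mol at M06-2X/def2-TZVP and 7.0 kcal/mol at ωB97M-V/def2-TZVP, a move by -1.1 kcal/mol. Over 64 steps of the class, computed alike, that change has a median of -1.2 kcal/mol; its middle eight tenths run from -1.8 kcal/mol to -0.7 kcal/mol: this step lies inside that span. The barrier at ωB97M-V/def2-TZVP of a next step computed alike is estimated by its barrier at M06-2X/def2-TZVP with the class's median added, give or take 0.6 kcal/mol: in the class itself that held for eight of ten or more of the steps. Taken as it is, this step's barrier at M06-2X/def2-TZVP misses the one at ωB97M-V/def2-TZVP by 1.1 kcal/mol; the sum with the median, 6.9 kcal/mol, is 0.1 kcal/mol off, within the allowance. This step is one of the 64 steps counted.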